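`O=c1o[cH:4][cH:2][cH:5][cH:9]1.C/[CH:7]=[CH:3]/C>>C[C@@H:7]1[C@H:9]2C(=O)O[C@H:4]([CH:2]=[CH:5]2)[C@H:3]1C`

`O=c1o[cH:4][cH:2][cH:5][cH:9]1.C/[CH:3]=[CH:7]/C=O>>C[C@H:3]1[C@H:4]2OC(=O)[C@H:9]([CH:5]=[CH:2]2)[C@@H:7]1C=O`

One class holds both reactions shown: taken from left to right as drawn, either one is a Diels-Alder reaction of a 2-pyrone with an alkene.

The methyl member and the formyl member start from the same pyrone, whose ring runs from the carbonyl carbon through the ring oxygen to C4, C2, C5 and C9 and back to the carbonyl carbon. Beside it on each left-hand side stands an alkene with the double bond C7-C3 and a methyl group on C3. The right-hand side of each reaction is a single bicyclic lactone. It has two bonds that the left-hand side lacks, C9-C7 and C4-C3. A carbocycle now runs through C7, C9, C5, C2, C4 and C3, and the carbonyl carbon and the ring oxygen form a bridge between C9 and C4. C7-C3 drops to a single bond, as do C9-C5 and C2-C4, while C5-C2 rises to a double bond. The one changed group stands on C7: a methyl group in the methyl member, a formyl group in the formyl member. On both sides it sits directly on an atom whose bonds change. On the left-hand side that atom is an alkene carbon, and on the right-hand side it is a ring carbon bonded to C9 and C3.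

Lower means more negative or less positive, and a lower member is named only where the two differ by more than 1.0 kcal/mol; either member's reaction energy is a difference between the separate, relaxed molecules of the two sides: right-hand side less left-hand side; the same structures, those optimised at B3LYP-D3(BJ)/def2-SVP, are used at both levels; the four reaction energies are electronic energies, computed for the gas phase. Taken at B3LYP-D3(BJ)/def2-SVP, the reaction energy is -25.1 kcal/mol in the methyl member's case and -21.2 kcal/mol in the formyl member's; the two differ by 3.9 kcal/mol, with the methyl member the lower. The methyl member's reaction energy at ωB97M-V/def2-TZVP amounts to -30.3 kcal/mol, the formyl member's to -26.5 kcal/mol; the two differ by 3.8 kcal/mol, with the methyl member the lower. The difference, the formyl member's reaction energy less the methyl member's, is itself a reaction energy: that of a formal exchange, the formyl member's reaction run forwards and the methyl member's run backwards. As the level changes, the methyl member's reaction energy shifts by -5.2 kcal/mol, the formyl member's by -5.3 kcal/mol; the difference reads +3.9 kcal/mol at B3LYP-D3(BJ)/def2-SVP and +3.8 kcal/mol at ωB97M-V/def2-TZVP and so changes by 0.1 kcal/mol. For this class the count runs over 178 pairs, which draw on 125 reactions: a pair's difference changes by a median of 0.6 kcal/mol, against 5.2 kcal/mol for a reaction energy alone, both as sizes; in eight pairs out of ten the change is 1.3 kcal/mol or less; a lower member can be named at B3LYP-D3(BJ)/def2-SVP in 124 pairs: at ωB97M-V/def2-TZVP the same member is lower in 101, the other in none, and the call is too close in 23; this pair is part of that count. In the case of one more pair from this class, the difference at ωB97M-V/def2-TZVP can be put equal to the one at B3LYP-D3(BJ)/def2-SVP, a rule that is off by 1.3 kcal/mol or less eight times out of ten; in 101 of the 124 ranked pairs the lower member stays the same; single reaction energies are shifted at least twice as much, 5.2 kcal/mol against 0.6 kcal/mol in the median; what is measured is the change of level, not the error of either level. For this pair the rule is off by 0.1 kcal/mol, a miss within the 1.3 kcal/mol that covers eight pairs in ten; the methyl member stays the lower member, at B3LYP-D3(BJ)/def2-SVP and at ωB97M-V/def2-TZVP.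

How often such an estimate holds was counted on some computed cases of the class; for further cases it may hold less often.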